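Start at the reactant end of the path, with no bond changed yet and the two partners as drawn: `c1ccc([C:6]([CH:8]=[C:2]=[O:5])=[O:3])cc1` and `FC[CH:4]=[O:9]`. The whole step, with labels on the reacting atoms, is `c1ccc([C:6]([CH:8]=[C:2]=[O:5])=[O:3])cc1.FC[CH:4]=[O:9]>>FC[C@@H:4]1[O:3][C:6](c2ccccc2)=[CH:8][C:2](=[O:5])[O:9]1`. The step drawn here, read from left to right, is a [4+2] cycloaddition of an alpha-oxoketene with a carbonyl compound to a 1,3-dioxin-4-one.

Who is who. The first partner is a phenyl ketone whose carbonyl carbon C6 also carries a ketene chain. Walking along it: O3 is double-bonded to C6, C6 is singly bonded to C8, C8 is double-bonded to C2, and C2 is double-bonded to O5. The second partner is fluoroacetaldehyde, with its carbonyl between C4 and O9.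

Now the groups at the reacting atoms. C6 bears the phenyl ring. C8 bears one hydrogen. C2 bears nothing beyond C8 and O5. C4 bears one hydrogen and the fluoromethyl group, so the fluorine stands on the carbon next to C4, and it is absent from C4 itself.

What has to change, read off the two sides of the arrow. Two bonds form. O3-C4 forms, joining the ketone oxygen to the aldehyde carbon. C2-O9 forms, joining the central ketene carbon to the aldehyde oxygen. Nothing is drawn as breaking. The remaining changes are in bond order. C4-O9 drops to a single bond. O3-C6 drops to a single bond. C8-C2 drops to a single bond. C6-C8 rises to a double bond.

The product has a six-membered ring, and going round it gives C4, O3, C6, C8, C2, O9 and back to C4. In that ring C6 still has its phenyl ring and C8 still has its hydrogen, now on a carbon-carbon double bond between the two. C2 is a carbonyl carbon, with O5 outside the ring and O9 inside it. C4 now sits between two ring oxygens, O3 and O9, keeps its hydrogen and its fluoromethyl group, and is a stereocentre in the product as drawn.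

Energies are electronic, at B3LYP-D3(BJ)/def2-SVP in the gas phase, counted from the complex of the two partners; how far a bond has come means the share made of its change in Wiberg bond order between the path's two ends. This step's barrier is 7.0 kcal/mol and its reaction energy -25.7 kcal/mol. The saddle point in numbers: O3-C4 2.15 Å (bond order 0.18) and C2-O9 2.13 Å (bond order 0.18). 19%: so far, on the mean, the two forming bonds have come at the saddle point; over 136 steps of the class, computed alike, the median is 24%, and the middle eight tenths run from 19% to 32%: this step lies at the lower edge of that span, within a point of its end. Halved at the median of their reaction energies, -22.6 kcal/mol, these steps show a median of 22% at the saddle points of the more downhill half and of 27% in the other half: in this class the bonds have come less far at the saddle points of the more downhill steps; this step is of the more downhill half. Beside two other classes computed alike, from the most downhill on, each with its median reaction energy and the median of how far the bonds have come at its saddle points: a hydroboration of an alkyne by a free monomeric borane, boron and hydrogen adding to one side over four centres, 52 steps: -48.6 kcal/mol, 28%; this step's class, 136 steps: -22.6 kcal/mol, 24%; a loss of dinitrogen from a 2,5-disubstituted tetrazole to a nitrile imine, 256 steps: +19.1 kcal/mol, 68%. Within 8 points of the median of this step's class: there lie eight of ten or more of its steps, and so much a next step of the class has to allow for; less far the more downhill that next step is.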